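The drawn reaction, `C[c:6]1[cH:4][cH:2]c(=O)o[cH:8]1.COB(OC)[C:9]#[CH:3]>>COB(OC)[C:9]1=[CH:3][C@H:8]2OC(=O)[C@@H:2]1[CH:4]=[C:6]2C`, puts a methyl group on C6 of the oxygen-containing six-membered ring. C8 stands between C6 and the ring oxygen, and C2 stands next to the carbonyl carbon, with C4 as the link between C2 and C6. On the other partner, C9 carries the boron atom with its two methoxy groups, and C3, at the far end of the triple bond, carries a hydrogen.

The product holds C2-C9 and C8-C3 as new bonds, so two bonds form, and C9 keeps its boron atom.

The step drawn here, read from left to right, is a Diels-Alder reaction of a 2-pyrone with an alkyne.

One saddle point stands between the two ends of this step, and its barrier can be quoted as several numbers. How high is it, what happens to the figure as the kind of energy changes, and from where is it counted?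

Barriers are counted from the separated molecules; unless something else is named they are given in electronic energy, in the gas phase, at ωB97M-V/def2-TZVP//B3LYP-D3(BJ)/def2-SVP. On that footing the step has a 19.1 kcal/mol barrier in electronic energy above the separated molecules at ωB97M-V/def2-TZVP//B3LYP-D3(BJ)/def2-SVP in the gas phase.

What does the zero-point energy do? The step then carries a 19.8 kcal/mol barrier in electronic energy with zero-point energy above the separated molecules at ωB97M-V/def2-TZVP//B3LYP-D3(BJ)/def2-SVP in the gas phase.

And the enthalpy? Here the calculation has a 19.5 kcal/mol barrier in enthalpy above the separated molecules at ωB97M-V/def2-TZVP//B3LYP-D3(BJ)/def2-SVP in the gas phase.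

Free energy is the next kind to ask about. The harmonic treatment yields a 32.7 kcal/mol barrier in free energy (harmonic, 1 atm) above the separated molecules at ωB97M-V/def2-TZVP//B3LYP-D3(BJ)/def2-SVP in the gas phase. Going from electronic energy to free energy (harmonic, 1 atm) at B3LYP-D3(BJ)/def2-SVP in the gas phase raises the barrier, counted from the separated molecules, by 13.6 kcal/mol.

Does the treatment of the low modes change the figure? With the low modes after Grimme, the step has a 33.7 kcal/mol barrier in free energy (low modes after Grimme, 1 atm) above the separated molecules at ωB97M-V/def2-TZVP//B3LYP-D3(BJ)/def2-SVP in the gas phase.

Which standard state is meant? The standard state is the reference concentration or pressure at which every species is taken when its free energy is quoted. The molar state gives a 30.8 kcal/mol barrier in free energy (harmonic, 1 M) above the separated molecules at ωB97M-V/def2-TZVP//B3LYP-D3(BJ)/def2-SVP in the gas phase. With the low modes after Grimme, it gives a 31.8 kcal/mol barrier in free energy (low modes after Grimme, 1 M) above the separated molecules at ωB97M-V/def2-TZVP//B3LYP-D3(BJ)/def2-SVP in the gas phase.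

From where else can the count start? The two partners also form a complex, and that minimum is a zero of its own. From it the step has a 26.3 kcal/mol barrier in electronic energy above the complex of the two partners at ωB97M-V/def2-TZVP//B3LYP-D3(BJ)/def2-SVP in the gas phase. The free energy with the low modes after Grimme gives a 27.1 kcal/mol barrier in free energy (low modes after Grimme, 1 M) above the complex of the two partners at ωB97M-V/def2-TZVP//B3LYP-D3(BJ)/def2-SVP in the gas phase.

How far apart do the two zeros lie? Counted from the complex of the two partners the barrier in electronic energy at B3LYP-D3(BJ)/def2-SVP in the gas phase is 9.9 kcal/mol higher than counted from the separated molecules. One caution: in a basis of this size each partner borrows the other's basis functions once the two are close, which lowers the complex and the transition state by a few kcal/mol against the separated molecules (basis-set superposition).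

Where does the step lead? The path has a reaction energy in electronic energy between the minima at the two ends of the path at B3LYP-D3(BJ)/def2-SVP in the gas phase that comes to -24.7 kcal/mol. The step shows a reaction energy in electronic energy between the minima at the two ends of the path at ωB97M-V/def2-TZVP//B3LYP-D3(BJ)/def2-SVP in the gas phase that comes to -28.9 kcal/mol.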